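The forecaster thought of one thing on seeing these structures: a six-membered ring that would open. Let us put the step on the board and take our time with the drawing: `C[C:8]1(C)[CH:9]=[CH:5][CH:7]=[C:1](c2ccccc2)[S:3]1>>C[C:8](C)=[CH:9]/[CH:5]=[CH:7]\[C:1](c1ccccc1)=[S:3]`

As drawn, from left to right, this step is a six-electron ring opening of a 2H-thiopyran, in which the bond from sulfur to the saturated ring carbon breaks, to an open-chain thiocarbonyl compound with a cis middle double bond.

We read the ring round from sulfur. S3 is bonded to C1, which carries the phenyl group, and to C8, which carries two methyl groups. Between C1 and C8 run C7, C5 and C9, and on the left C7-C1 and C9-C5 are drawn double. Now we go across the arrow. S3-C8 breaks. C8-C9 rises to a double bond, C9-C5 drops to a single bond, C5-C7 rises to a double bond, C7-C1 drops to a single bond, and S3-C1 rises to a double bond. On the right we have an open chain that runs from C8 through C9, C5 and C7 to C1, with sulfur at its end. C1 keeps the phenyl group and C8 keeps its two methyl groups.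

What would somebody with only this drawing say? The forecaster expected the two methyl groups on C8 to help the opening. It reasoned that the phenyl group on C1 would lower the energy of the open form somewhat. The forecaster judged that a thiocarbonyl group would be high in energy compared with a ring sulfur bonded to two carbons, so the opening should be endothermic. A transition state for such a step should lie toward the product side. The forecaster reasoned that a carbon-sulfur single bond would be long to begin with. The forecaster guessed three things: a barrier, a stretched length for S3-C8 and a late position for the transition state.

We turn to the calculation, and unless something else is named, an energy here is an electronic energy at ωB97M-V/def2-TZVP on geometries from B3LYP-D3(BJ)/def2-SVP in the gas phase, and a barrier is counted from the minimum at the reactant end of the path.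

How much does a continuum around the molecule move the climb? Going from the gas phase to the SMD (solvation model based on density) continuum model of toluene at B3LYP-D3(BJ)/def2-SVP, in electronic energy, moves the barrier, counted from the reactant at its lowest located minimum, by 0.5 kcal/mol, which counts as about the same. Going from the gas phase to a conductor-like polarizable continuum model of toluene at B3LYP-D3(BJ)/def2-SVP, in electronic energy, moves the barrier, counted from the reactant at its lowest located minimum, by 0.5 kcal/mol, which counts as about the same. Going from the gas phase to the SMD (solvation model based on density) continuum model of acetonitrile at B3LYP-D3(BJ)/def2-SVP, in electronic energy, moves the barrier, counted from the reactant at its lowest located minimum, by 0.8 kcal/mol, which counts as about the same. Going from the gas phase to a conductor-like polarizable continuum model of acetonitrile at B3LYP-D3(BJ)/def2-SVP, in electronic energy, moves the barrier, counted from the reactant at its lowest located minimum, by 1.0 kcal/mol, which counts as about the same.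

Now the height of the climb itself. On the geometries optimised at B3LYP-D3(BJ)/def2-SVP, the saddle point's and those of the minima on both sides, the barrier in electronic energy above the minimum at the reactant end of the path in the gas phase comes to 24.7 kcal/mol at B3LYP-D3(BJ)/def2-SVP, 24.0 kcal/mol at B3LYP-D3(BJ)/6-31G(d), 30.3 kcal/mol at M06-2X/6-311+G(d,p), 28.9 kcal/mol at PBE0-D3(BJ)/def2-SVP and 32.5 kcal/mol at ωB97M-V/def2-TZVP. The blind forecast of 28.0 kcal/mol for the barrier in electronic energy above the minimum at the reactant end of the path at ωB97M-V/def2-TZVP//B3LYP-D3(BJ)/def2-SVP in the gas phase lies 4.5 kcal/mol under the calculated value.

The other end of the path comes next, and for the whole step we write down a 24.9 kcal/mol reaction energy in electronic energy between the minima at the two ends of the path at ωB97M-V/def2-TZVP//B3LYP-D3(BJ)/def2-SVP in the gas phase.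

Let us go to the saddle point, which has a single imaginary frequency of 268i cm-1. As for the course of the path, the path has a single stage.

How long is the breaking bond along the way? We mark S3-C8 measuring 1.86 Å at the reactant end of the path, and next to it S3-C8 measuring 2.65 Å at the transition state. The forecast of 2.45 Å for S3-C8 is 0.20 Å shorter than the calculated value.

We want bond orders and charges on the board as well, and by bond order is meant the Wiberg bond order in the IAO basis, by charge the IAO charge, at B3LYP-D3(BJ)/def2-SVP. What happens at the two ends of the breaking bond? The sulfur end has 0.14 e on S3 at the reactant end of the path and -0.12 e on S3 at the transition state. The carbon end has -0.01 e on C8 at the reactant end of the path and 0.13 e on C8 at the transition state.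

Then we go round the ring at the saddle point, beginning with S3-C8 with a bond order of 0.26. The three bonds drawn double on the right of the arrow stand as S3-C1 with a bond order of 1.46, C8-C9 with a bond order of 1.47 and C5-C7 with a bond order of 1.46. The two drawn single on the right of the arrow stand as C9-C5 with a bond order of 1.36 and C7-C1 with a bond order of 1.32. S3-C8 stands at 75% of its change in bond order.

That brings us to the position on the path: the blind forecast that the transition state would be late holds: the saddle point is late.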